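Three bonds are made or cut when ethene is stitched into the small ring, as the drawing shows: `[H]/N=[C:9]1\CN[C:3]1=O.[CH2:6]=[CH2:5]>>[H]/N=[C:9]1\CN[C:3](=O)[CH2:5][CH2:6]1`. One partner is a four-membered lactam ring carrying an imine carbon next to its carbonyl carbon; the other is ethene. C5-C3 forms, C6-C9 forms and C3-C9 breaks, so the ring of the product has six members. In the calculation at the reactant end of the path the two partners lie side by side in one complex.

Atom by atom, the IAO charge, at B3LYP-D3(BJ)/def2-SVP, in e at the reactant end of the path, then at the transition state, then at the product end: C3 0.41, 0.41, 0.42; C9 0.13, 0.09, 0.19; C6 -0.28, -0.10, -0.26; C5 -0.28, -0.31, -0.29.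

C6 is the ethene carbon that ends up bonded to the imine carbon of the lactam ring, and C6 is more positive at the transition state than at either end of the path: by 0.18 e than at the reactant end, by 0.16 e than at the product end. Summed without regard to sign, the charge on the labelled atoms is smaller at the transition state than at either end of the path.

The Wiberg bond orders (IAO basis, at B3LYP-D3(BJ)/def2-SVP) of the bonds that change, again at the reactant end of the path, the transition state and the product end: C5-C3 0.00, 0.55, 0.96; C6-C9 0.00, 0.21, 1.00; C3-C9 0.89, 0.52, 0.00; C5-C6 2.03, 1.28, 1.00.

C5-C3 ties an ethene carbon to the carbonyl carbon of the amide, while C6-C9 ties the other ethene carbon to the imine carbon. Between these and the ring bond C3-C9, of the bonds that form or break, C5-C3, which forms, has come furthest at the transition state, 57% of its change in bond order, and C6-C9, which forms, least, 21%.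

C6 sits at the end of two of the changing bonds, the ethene double bond and the new link to the imine carbon. The Wiberg orders of an atom's own changing bonds, summed at the reactant end of the path, then at the transition state, then at the product end: C6 (C6-C9 and C5-C6): 2.03, 1.49, 2.00, with its lowest value at the transition state. Lowest at the transition state, by 0.10 or more against both ends, in 84, neither lowest nor highest by that much in 15, highest in 1: that is how the sum of the orders of an atom's changing bonds stands in every 100 labelled carbon and hydrogen atoms, in the steps computed for this set as this one was, that have two or more such bonds and are more positive at the transition state than at either end of the path; C6 is among the 84 with the lowest sum at the transition state.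

At the saddle point the reacting atoms C3, C5, C6 and C9 form a ring of four atoms. For pushing ethene into the bond between carbonyl carbon and imine carbon, the computed result is a 69.9 kcal/mol barrier in electronic energy above the separated molecules at ωB97M-V/def2-TZVP//B3LYP-D3(BJ)/def2-SVP in the gas phase.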